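`c1ccc([C:6]#[N+:4][CH2-:1])cc1.FC[C:3]#[CH:8]`

We have two bonds to make on this board, C6-C3 and C1-C8, and no bond to break, and we write the whole change out before we say anything about it: `c1ccc([C:6]#[N+:4][CH2-:1])cc1.FC[C:3]#[CH:8]>>FC[C:3]1=[CH:8][CH2:1][N:4]=[C:6]1c1ccccc1`.

As drawn, from left to right, this step is a 1,3-dipolar cycloaddition of a nitrile ylide to an alkyne.

Let us take the left side slowly. In `c1ccc([C:6]#[N+:4][CH2-:1])cc1` a phenyl ring is attached to C6, C6 is triply bonded to N4, N4 carries the formal positive charge, and C1 is a methylene end with the formal negative charge, singly bonded to N4. Its partner `FC[C:3]#[CH:8]` is a terminal alkyne: C8 bears one hydrogen, C3 bears the fluoromethyl group, and C3-C8 is drawn as a triple bond.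

The right side, `FC[C:3]1=[CH:8][CH2:1][N:4]=[C:6]1c1ccccc1`, holds a five-membered ring with no formal charges on it. Going round that ring we meet C3, C8, C1, N4 and C6, with the phenyl ring on C6 and the fluoromethyl group on C3. C3-C8 is drawn double there, and N4 is doubly bonded to C6. So the chain C1, N4, C6 has both of its ends tied to the alkyne carbons: C1 is bonded to C8, and C6 is bonded to C3.

That much the drawing gives us. Energies and distances it leaves open, and for those we turn to the calculation.

What follows is electronic energy at B3LYP-D3(BJ)/def2-SVP in the gas phase wherever nothing else is named, with each barrier counted from the complex of the two partners. Bond orders are Wiberg bond orders in the IAO basis.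

We put a finger on the atom pairs C6 and C3, C1 and C8: at 2% of the stretch of the path in which the bonds change the electronic energy at B3LYP-D3(BJ)/def2-SVP in the gas phase is 3.7 kcal/mol above the complex of the two partners, with C6-C3 at 2.73 Å (bond order 0.06), C1-C8 at 2.75 Å (0.07).

Where does the transition state lie? The transition state lies at 25% of the stretch of the path in which the bonds change.

And how high is the climb to it? The calculation gives a barrier in electronic energy above the complex of the two partners at B3LYP-D3(BJ)/def2-SVP in the gas phase that comes to 6.7 kcal/mol. Alongside it we write a barrier in electronic energy above the complex of the two partners at ωB97M-V/def2-TZVP//B3LYP-D3(BJ)/def2-SVP in the gas phase that comes to 8.4 kcal/mol.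

What kind of transition state do we have on the board, then? Judged by how far the bond changes have come at the transition state, 19% on average (under 40% early, over 60% late), the transition state is early; the per cent of the stretch says where it lies on the way, which is another measure.

The path runs in one stage.

We go on along the path, and the labels to watch stay C6-C3 and C1-C8: at 97% of the stretch of the path in which the bonds change the electronic energy at B3LYP-D3(BJ)/def2-SVP in the gas phase is 64.9 kcal/mol below the complex of the two partners, with C6-C3 at 1.70 Å (bond order 0.95), C1-C8 at 1.51 Å (1.01).

The point at 97% of that stretch is not the path's end: its energy stands 24.7 kcal/mol above the minimum at the product end of the path. The reaction carries a -89.6 kcal/mol reaction energy in electronic energy between the minima at the two ends of the path at B3LYP-D3(BJ)/def2-SVP in the gas phase.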